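`[CuH:1]<-1<-2(<-[CH:3](=[CH2:4]1)CNc1cc(c(C(=O)N3CCCCc4c3cccc4)cc1)Cl)<-[P](C)(CC[P]2(C)C)C`

Next to Cu1 we see a hydride, H1, an alkene, C3-C4, held side-on, and both phosphorus atoms of a chelate ring. We write the step on the board: `[CuH:1]<-1<-2(<-[CH:3](=[CH2:4]1)CNc1cc(c(C(=O)N3CCCCc4c3cccc4)cc1)Cl)<-[P](C)(CC[P]2(C)C)C>>[Cu:1]<-1(<-[P](CC[P]1(C)C)(C)C)[CH2:4][CH2:3]CNc1cc(Cl)c(cc1)C(=O)N1CCCCc2c1cccc2`. At the start Cu1 holds bis(dimethylphosphino)ethane. Now we look at the alkene: C4 is its end carbon, a bare methylene, and C3 is its inner carbon, which carries a side chain ending in a chlorinated aryl amide. The amide nitrogen sits in a ring fused to a further benzene ring, and that whole part stays out of the action. In the drawing C3-H1 forms while Cu1-H1 and Cu1-C3 break. Which carbon keeps the metal, then?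

What happens here is an insertion of an alkene into a copper-hydrogen bond that leaves copper on the end carbon. Who picks that direction? The direction of addition was set by the drawing and not found by the calculation, and the direction with Cu1 on C3 is not part of this account. Energies and structures are those of OrbMol v2 (a neural network potential); the potential was trained to reproduce ωB97M-V/def2-TZVPD, and a small network, taught at that level on copper hydride insertions that leave copper on the inner carbon and on like steps at other metals, but on none that leave copper on the end carbon, corrected both geometries and energies. Does any other site of this molecule enter our account? No other reactive group of the molecule was tried. Which spin state do we assign? The complex was computed as a singlet at all three points. How much of the cycle do we cover? The remaining steps of the cycle were left out.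

We turn to the shape at each point, beginning with the copper-hydrogen link. Cu1-H1 moves from 1.58 Å in the first minimum to 1.62 Å at the saddle. Does copper let go of C3 on the way up? In the first minimum Cu1-C3 is 2.15 Å, at the saddle point 2.09 Å. What does the alkene do meanwhile? C3-C4 is 1.36 Å in the first minimum and 1.42 Å at the saddle. Has H1 reached C3 at the saddle? C3-H1 is 1.64 Å at the transition state. In the second minimum, Cu1 carries C4 as an alkyl group, C3 holds the former H1 and the side chain, and the chelate ring stays on the metal. No bond lengths are given for the end, as too few were checked.

Last, we write the energies beside the drawing. Gas-phase electronic energy is meant, measured from the starting form. The complex faces a climb of 10.3 kcal/mol to the saddle point. The barrier belongs to one initial conformer. Is the step downhill overall? Counted from the start, the final form is 20.0 kcal/mol lower. What do these numbers leave out? The electronic energies include no zero-point energy, while a hydrogen moves in this step.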